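Read as drawn, the step is `CC(=O)[N-:6][N+:3](C)=[CH2:2].[CH2:5]=[CH2:1]>>CC(=O)[N:6]1[N:3](C)[CH2:2][CH2:5][CH2:1]1`. The step drawn here, read from left to right, is a 1,3-dipolar cycloaddition of an azomethine imine to an alkene. In the azomethine imine, N6 bears the formal negative charge and an acetyl group, attached through its carbonyl carbon. Its neighbour N3 bears the formal positive charge and a methyl group, and a double bond links it to C2, a methylene end with two hydrogens and no further substituent. The other reactant is ethene, whose two methylene carbons, C5 and C1, are joined by a double bond and bear hydrogen alone. The product is a five-membered ring of N6, N3, C2, C5 and C1, and it carries no formal charge. Two bonds are new on that side: C2-C5 and N6-C1. C2-N3 drops to a single bond, and C5-C1 drops to a single bond. Electronic energies in the gas phase are used throughout; each reaction energy is taken between the separate, relaxed molecules of the two sides; one set of geometries, optimised at B3LYP-D3(BJ)/def2-SVP, serves both levels. This step's reaction energy reads -48.7 kcal/mol at M06-2X/def2-TZVP and -50.4 kcal/mol at ωB97M-V/def2-TZVP: the reaction energy shifts by -1.7 kcal/mol. For this class (238 counted steps), the shift has a median of -2.9 kcal/mol, eight of ten from -3.4 kcal/mol to -2.3 kcal/mol; among those counted, this step lies over that span. Given a further step of the class, the reaction energy at ωB97M-V/def2-TZVP is estimated as the one at M06-2X/def2-TZVP less 2.9 kcal/mol, usually to within 0.6 kcal/mol, that span's farthest reach from its median; the margin tells how well the one level can stand in for the other in this class, not how accurate either is. Worked on this step, -48.7 kcal/mol less 2.9 kcal/mol makes -51.6 kcal/mol; the value computed at ωB97M-V/def2-TZVP is -50.4 kcal/mol, 1.2 kcal/mol away, outside the margin.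

How often such an estimate holds was counted on some computed cases of the class; for further cases it may hold less often.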